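`O[CH:8]([OH:6])[N:3]1C[O:4]1`

Let us draw the ring of atoms in which the bonds change: N3, O4, C8 and O6, four atoms in all at the transition state. The reactant is `O[CH:8]([OH:6])[N:3]1C[O:4]1`. In it N3 and O4 sit with one methylene carbon in a three-membered ring, and N3 carries C8 outside that ring. C8 holds one hydrogen and two hydroxyl groups, and O6 is the oxygen of one of them. The product is `O[CH:8]1[O:4]C[N:3]1[OH:6]`. Its ring is four-membered and is made of two carbons, one oxygen and one nitrogen. The ring runs from C8 through O4, the methylene carbon and N3 back to C8, with the hydroxyl oxygen O6 now standing on N3.

We read the changes straight off the two drawings. N3-O4 breaks, and the small ring opens with it. C8-O6 breaks, and the hydroxyl group leaves its carbon. N3-O6 forms, which puts that hydroxyl group on nitrogen. C8-O4 forms, and that closes the new ring. Two bonds break and two bonds form, and the bond between N3 and C8 stays as drawn on both sides.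

What do we want to know? How high is the climb? Where on the path does the transition state lie? Do the four bonds change as one, or does one of them trail the others? And how does the molecule look near the product end?

Before any number goes on the board we fix our conventions: barriers are counted from the minimum at the reactant end of the path; unless something else is named they are given in electronic energy, in the gas phase, at B3LYP-D3(BJ)/def2-SVP. For the bonds, charges are IAO charges and bond orders are Wiberg bond orders in the IAO basis.

Now the height. For this four-atom exchange the calculation gives a barrier of 53.3 kcal/mol in electronic energy above the minimum at the reactant end of the path at B3LYP-D3(BJ)/def2-SVP in the gas phase. Beside it we write the second value, a barrier of 60.3 kcal/mol in electronic energy above the minimum at the reactant end of the path at ωB97M-V/def2-TZVP//B3LYP-D3(BJ)/def2-SVP in the gas phase.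

Next, the place of the top. In the computed path the transition state lies at 43% of the stretch of the path in which the bonds change.

We step just beyond that point and look at all four contacts in the ring, the two to N3 and the two to C8. There, at 49% of the stretch of the path in which the bonds change the electronic energy at B3LYP-D3(BJ)/def2-SVP in the gas phase is 52.3 kcal/mol above the minimum at the reactant end of the path, with N3-O6 at 1.70 Å (bond order 0.68), C8-O4 at 2.26 Å (0.21), N3-O4 at 2.07 Å (0.21), C8-O6 at 1.96 Å (0.25).

That brings us to the question of sequence, and the bond to watch is the one that closes the new ring of the product. As for the hydroxyl transfer and the ring closure, along the path N3-O6 changes before C8-O4. For the two bonds at carbon, along the path C8-O4 lags behind C8-O6.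

What remains is the product end of the stretch. The thing to look at there is again the contact between C8 and O4, next to the new bond from nitrogen to the hydroxyl oxygen, and the energy that goes with them: at 98% of the stretch of the path in which the bonds change the electronic energy at B3LYP-D3(BJ)/def2-SVP in the gas phase is 15.3 kcal/mol above the minimum at the reactant end of the path, with N3-O6 at 1.40 Å (bond order 0.98), C8-O4 at 1.68 Å (0.74), N3-O4 at 2.06 Å (0.05), C8-O6 at 2.32 Å (0.03).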